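`C/[N:3]=[C:7](\[C-:2]=[NH2+:6])[CH3:1]`

Look at the bonds: C1-N3 forms and C1-C7 breaks. That is the core of `C/[N:3]=[C:7](\[C-:2]=[NH2+:6])[CH3:1]>>C[N:3]([C:7]#[C:2][NH2:6])[CH3:1]`. In the reactant `C/[N:3]=[C:7](/[CH3:1])[C-:2]=[NH2+:6]` the methyl carbon C1 is bonded to C7, and C7 is drawn with a double bond to N3. In the product `C[N:3]([CH3:1])[C:7]#[C:2][NH2:6]` the same methyl carbon is bonded to N3. So a methyl group changes its partner from one atom to the neighbouring atom, and C1, C7 and N3 make up a ring of three atoms at the saddle point.

What sits around these three atoms? N3 carries a methyl group of its own. C7 is bonded to C2, which is drawn with a negative formal charge and a double bond to N6, the positively charged amino nitrogen. In the product drawing the charges are gone. N3-C7 drops to a single bond there, and N6-C2 drops to a single bond too. Between C7 and C2 the product is drawn with a triple bond.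

You now have two questions about the saddle point. How long are the two bonds to C1? The optimised geometry has 1.91 Å for C1-N3 and 1.82 Å for C1-C7 at the transition state. How far has each of them changed? A word on terms here: by bond order is meant the Wiberg bond order in the IAO basis, by charge the IAO charge, at B3LYP-D3(BJ)/def2-SVP on the data set's geometries. On the two bonds to the methyl carbon, C1-C7 and C1-N3 are about equally far along at the transition state. In numbers, C1-N3 has made 46% of its change in bond order at the transition state, and C1-C7 has made 51% of its change in bond order. On where the saddle point stands between the two sides, this is a central transition state.

And the frame that holds the methyl group? The calculation gives a C7-C2 bond order of 1.97 at the transition state and an N3-C7 bond order of 1.27. Does the methyl carbon carry charge in this picture? The calculation gives C1 with a charge of -0.26 e and N3 with a charge of -0.24 e.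

Now you can ask about energy, and you need the convention: what follows is electronic energy at B3LYP-D3/TZVP in the gas phase wherever nothing else is named, with each barrier counted from the reactant as the data set optimised it on its own. The RGD1 data set reports no path followed from this saddle point at a DFT level; it assigned the saddle point to this reaction with a trained classifier; the energies, at B3LYP-D3/TZVP, are the set's own, and the bond orders and charges are ours, at B3LYP-D3(BJ)/def2-SVP on the set's geometries. How high is the climb? The calculation gives a 74.3 kcal/mol barrier in electronic energy at B3LYP-D3/TZVP in the gas phase (above the reactant as the data set optimised it on its own). How do the two sides compare? The calculation gives a reaction energy of 0.1 kcal/mol in electronic energy at B3LYP-D3/TZVP in the gas phase (between the molecules of the two sides, each as the data set optimised it on its own). And the way back? For that direction the calculation gives a reverse barrier of 74.1 kcal/mol in electronic energy at B3LYP-D3/TZVP in the gas phase (above the product as the data set optimised it on its own).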